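Take the reaction as drawn and read it with me from the left: `C[C:8]#[N+:1][CH2-:5].O=C1OC[CH:2]=[CH:4]1>>C[C:8]1=[N:1][CH2:5][C@@H:4]2C(=O)OC[C@H:2]12`. You start with the left-hand partner, `C[C:8]#[N+:1][CH2-:5]`. C8 carries a methyl group and is joined to N1 by a triple bond. N1 bears a formal positive charge, and beside it stands C5, a methylene end with a formal negative charge. C8, N1 and C5 make a chain, and its two ends are the atoms that take up new bonds.

Now turn to the other partner, `O=C1OC[CH:2]=[CH:4]1`. This is a five-membered ring holding an ester group, with one carbon-carbon double bond in it. That double bond runs between C2 and C4. C4 sits right beside the carbonyl carbon of the ester group. C2 sits beside the ring methylene, and that methylene carries the ring oxygen.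

Go to the right-hand side, `C[C:8]1=[N:1][CH2:5][C@@H:4]2C(=O)OC[C@H:2]12`. Two bonds form: C8-C2 and C5-C4. You can see which end goes where: C8 is joined to C2, the carbon beside the ring methylene, and C5 to C4, the carbon beside the carbonyl. C2-C4 drops to a single bond. C8 keeps its methyl group and has a double bond to N1. C8, N1, C5, C4 and C2 now make up a new ring, and it shares the C2-C4 bond with the ester ring.

As drawn, from left to right, this step is a 1,3-dipolar cycloaddition of a nitrile ylide to an alkene. Along the path the bonds change in one stage.

For the numbers to come, note this: here the level is B3LYP-D3(BJ)/def2-SVP in the gas phase, energies are told in electronic energy and a barrier is measured from the complex of the two partners, save where something else is named. Likewise, by bond order is meant the Wiberg bond order in the IAO basis, by charge the IAO charge.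

Now put your eye on C8-C2 and C5-C4: once 1% of the stretch of the path in which the bonds change lies behind, the electronic energy at B3LYP-D3(BJ)/def2-SVP in the gas phase has come to 2.7 kcal/mol above the complex of the two partners; C8-C2 measures 2.78 Å (bond order 0.07), C5-C4 measures 3.05 Å (0.04).

Where does the transition state lie? The transition state comes at 41% of the stretch of the path in which the bonds change. How high is it? The calculation gives a barrier of 6.0 kcal/mol above the complex of the two partners, in electronic energy at B3LYP-D3(BJ)/def2-SVP in the gas phase. Beside it stands a barrier of 7.5 kcal/mol above the complex of the two partners, in electronic energy at ωB97M-V/def2-TZVP//B3LYP-D3(BJ)/def2-SVP in the gas phase.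

How far have the two forming bonds come there? The two forming bonds have made 22% of their change in bond order at the transition state, on average: by that measure (under 40% early, over 60% late) it is early; where it lies on the way, in per cent of the stretch, is another measure. Go back to C8-C2 and C5-C4 at that same place: once 41% of the stretch of the path in which the bonds change lies behind, the electronic energy at B3LYP-D3(BJ)/def2-SVP in the gas phase has come to 6.0 kcal/mol above the complex of the two partners; C8-C2 measures 2.34 Å (bond order 0.26), C5-C4 measures 2.62 Å (0.17).

The path goes on beyond the point at 41% of that stretch: the energy there is still 67.8 kcal/mol above the minimum at the product end of the path. Across the step you have a reaction energy that comes to -61.8 kcal/mol between the minima at the two ends of the path, in electronic energy at B3LYP-D3(BJ)/def2-SVP in the gas phase. For steps of this kind the more reliable ωB97M-V/def2-TZVP puts the reaction energy about 8 kcal/mol lower than B3LYP-D3(BJ)/def2-SVP does, which would make it about -70 kcal/mol for this step.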